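Look at the groups on the reacting atoms in `C=CC[N:6]=[N+:1]=[N-:9].C[C:8]#[C:2]C(F)F>>C=CC[n:6]1[n:1][n:9][c:2](C(F)F)[c:8]1C`. The step drawn here, read from left to right, is a 1,3-dipolar cycloaddition of an azide to an alkyne. What do you see on the azide? Its three nitrogens form a chain, N6, N1, N9, with a formal positive charge on N1 and a formal negative charge on N9, and the allyl group stands on N6, at one end of that chain. And on the alkyne? A triple bond joins C8 and C2, a methyl group sits on C8, and a difluoromethyl group sits on C2. Which atoms meet? The labels tell you: N6-C8 forms, and N9-C2 forms. What is new in the product, `C=CC[n:6]1[n:1][n:9][c:2](C(F)F)[c:8]1C`? It has a five-membered ring of three nitrogens and two carbons, and the formal charges of the azide are gone. In that ring, N6 bears the allyl group, C8 the methyl group and C2 the difluoromethyl group, while N9 carries no substituent.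

On geometries from B3LYP-D3(BJ)/def2-SVP throughout: electronic energies in the gas phase, with barriers from the complex of the two partners. At M06-2X/def2-TZVP this step's barrier is 24.5 kcal/mol, at ωB97M-V/def2-TZVP 22.2 kcal/mol: a move by -2.3 kcal/mol. Among the 34 steps of its class computed alike the median move is -2.3 kcal/mol; between -2.7 kcal/mol and -1.9 kcal/mol lie eight of ten: this step lies inside that span. The barrier at ωB97M-V/def2-TZVP of a next step computed alike is estimated by its barrier at M06-2X/def2-TZVP with the class's median added, give or take 0.4 kcal/mol: eight of ten or more of the counted steps lay inside. Left as it stands, this step's 24.5 kcal/mol at M06-2X/def2-TZVP lies 2.3 kcal/mol from its barrier at ωB97M-V/def2-TZVP; adding the median gives 22.2 kcal/mol and leaves 0.0 kcal/mol: within the allowance. This step is itself among the 34 steps counted.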